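Three bonds are at stake in `C[C:5](=O)[O:3][N-:4][C:1](=[O:8])[C:6]1(c2ccc(C#N)cc2)CC1>>C[C:5](=O)[O-:3].N#Cc1ccc([C:6]2([N:4]=[C:1]=[O:8])CC2)cc1`: C6-N4 forms, and C6-C1 and N4-O3 break. As drawn, from left to right, this step is a Lossen rearrangement of an O-acyl hydroxamate anion to an isocyanate and a carboxylate ion. The reactant carries its formal negative charge on N4. That nitrogen has two neighbours: C1, the carbonyl carbon that also bears O8, and O3, which is bonded in turn to C5, the carbonyl carbon of an acetyl group. The molecule also holds a three-membered carbon ring and a benzene ring with a cyano group. C6 is the ring carbon that bears C1 and the benzene ring, and it has no bond to N4 in the reactant. On the product side O3 belongs to an acetate ion and carries the negative charge. The other product has N4 bonded to C6 and to C1, and C1-N4 rises to a double bond, so that N4, C1 and O8 make up an isocyanate group. The two rings and the cyano group stay as drawn. C1 starts with the neighbours C6, N4 and O8 and ends with N4 and O8 alone. N4 starts with C1 and O3 and ends with C1 and C6.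

For what comes next, energies are given in electronic energy at B3LYP-D3(BJ)/ma-def2-SVP (with p functions on hydrogen) in a conductor-like polarizable continuum model of water and a barrier is counted from the minimum at the reactant end of the path, unless something else is named; the geometries were optimised in that medium too. Charges are IAO charges and bond orders are Wiberg bond orders in the IAO basis.

On the climb the bonds around N4 are the ones to look at: at 25% of the stretch of the path in which the bonds change, the electronic energy at B3LYP-D3(BJ)/ma-def2-SVP (with p functions on hydrogen) in a conductor-like polarizable continuum model of water is 23.3 kcal/mol above the minimum at the reactant end of the path, with C6-N4 at 2.13 Å (bond order 0.16), C6-C1 at 1.62 Å (0.73), N4-O3 at 1.99 Å (0.47). Where does the transition state lie? The transition state is reached at 35% of the stretch of the path in which the bonds change. How high does that point stand? The calculation finds a 26.2 kcal/mol barrier above the minimum at the reactant end of the path, in electronic energy at B3LYP-D3(BJ)/ma-def2-SVP (with p functions on hydrogen) in a conductor-like polarizable continuum model of water. Beside it stands a 29.8 kcal/mol barrier above the minimum at the reactant end of the path, in electronic energy at ωB97M-V/def2-TZVP//B3LYP-D3(BJ)/ma-def2-SVP (with p functions on hydrogen) in a conductor-like polarizable continuum model of water. How far have the bonds come there? The three forming and breaking bonds have made 47% of their change in bond order at the transition state, on average: by that measure (under 40% early, over 60% late) it is central; where it lies on the way, in per cent of the stretch, is another measure. Do the three bonds change together or one after the other? Along the path N4-O3 changes before C6-N4, and along the path N4-O3 changes before C6-C1. Bond by bond, N4-O3 reaches half of its change at 26% of the stretch of the path in which the bonds change, C6-C1 reaches half of its change at 42% of that stretch, and C6-N4 reaches half of its change at 48% of that stretch. Along the path the bonds change in one stage. And at the transition state, how does N4-O3 stand beside C6-N4 and C6-C1? N4-O3 is further along than C6-N4 at the transition state, and at the transition state, N4-O3 is further along than C6-C1.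

On the descent C6-N4 is the bond to look at, with C6-C1 beside it: at 76% of the stretch of the path in which the bonds change, the electronic energy at B3LYP-D3(BJ)/ma-def2-SVP (with p functions on hydrogen) in a conductor-like polarizable continuum model of water is 7.3 kcal/mol below the minimum at the reactant end of the path, with C6-N4 at 1.53 Å (bond order 0.83), C6-C1 at 2.04 Å (0.09), N4-O3 at 2.65 Å (0.01). At 76% of that stretch the path is not yet at its end: the energy there lies 27.4 kcal/mol above the minimum at the product end of the path. The step as a whole has a reaction energy of -34.7 kcal/mol between the minima at the two ends of the path, in electronic energy at B3LYP-D3(BJ)/ma-def2-SVP (with p functions on hydrogen) in a conductor-like polarizable continuum model of water.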